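`Fc1cc(F)cc([C:4]#[N+:5][CH2-:2])c1.CCC[C:9]#[N:1]`

One position changes in this series: the group on C9 of the cyano partner. Four groups are tried there, propyl, 3,5-difluorophenyl, oxazol-2-yl and trifluoromethyl, and the other reactant stays the same throughout. With the propyl group, the reaction as drawn is `Fc1cc(F)cc([C:4]#[N+:5][CH2-:2])c1.CCC[C:9]#[N:1]>>CCC[C:9]1=[N:1][CH2:2][N:5]=[C:4]1c1cc(F)cc(F)c1`.

The fixed partner is `Fc1cc(F)cc([C:4]#[N+:5][CH2-:2])c1`. Its C2 is a methylene end with a formal negative charge, N5 bears a formal positive charge, and C4, triple-bonded to N5, carries a 3,5-difluorophenyl ring. The cyano partner in this drawing is `CCC[C:9]#[N:1]`, with C9 triple-bonded to N1. In every member two bonds form, C4-C9 and C2-N1: C4 joins the cyano carbon, and the methylene end joins the cyano nitrogen. The drawn product `CCC[C:9]1=[N:1][CH2:2][N:5]=[C:4]1c1cc(F)cc(F)c1` holds a five-membered ring of three carbons and two nitrogens. C9-N1 and C4-N5, triple bonds in the reactants, stand as double bonds in that ring.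

The other three cyano partners are `[N:1]#[C:9]c1cc(F)cc(F)c1`, `[N:1]#[C:9]c1ncco1` and `[N:1]#[C:9]C(F)(F)F`. The varied group sits directly on C9, an atom of the new bond C4-C9, and it ends up on the ring carbon next to N1. As drawn, the four fall into two pairs. In the propyl and trifluoromethyl members, C9 is attached to a saturated carbon, which belongs to a chain in one and bears three fluorines in the other. In the 3,5-difluorophenyl and oxazol-2-yl members, C9 is attached to a ring carbon. The 3,5-difluorophenyl member carries the same ring on both partners. The oxazol-2-yl ring has five members, and the carbon that holds the cyano group lies between its oxygen and its nitrogen.

How high is the barrier with each group, and what else changes from one member to the next? I will take one quantity at a time. Before any energy, the ground rules: energies are given in electronic energy at ωB97M-V/def2-TZVP//B3LYP-D3(BJ)/def2-SVP in the gas phase and a barrier is counted from the separated molecules, unless something else is named. For these four reactions, in rising order of the barrier in electronic energy above the separated molecules at ωB97M-V/def2-TZVP//B3LYP-D3(BJ)/def2-SVP in the gas phase: the trifluoromethyl member, -1.4 kcal/mol; the oxazol-2-yl member, 3.7 kcal/mol; the 3,5-difluorophenyl member, 5.8 kcal/mol; the propyl member, 8.6 kcal/mol. The series covers a range of 10.0 kcal/mol between the lowest and the highest value of the barrier in electronic energy above the separated molecules at ωB97M-V/def2-TZVP//B3LYP-D3(BJ)/def2-SVP in the gas phase in the series.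

Now the reaction energies. In rising order of the reaction energy in electronic energy between the separate, relaxed molecules of the two sides at ωB97M-V/def2-TZVP//B3LYP-D3(BJ)/def2-SVP in the gas phase: the trifluoromethyl member, -73.2 kcal/mol; the oxazol-2-yl member, -68.4 kcal/mol; the 3,5-difluorophenyl member, -65.8 kcal/mol; the propyl member, -62.4 kcal/mol. Does the reaction energy go along with the barrier here?

Among the four members, the reaction energy between the separate, relaxed molecules of the two sides rises with the barrier in electronic energy above the separated molecules at ωB97M-V/def2-TZVP//B3LYP-D3(BJ)/def2-SVP in the gas phase.

Two new bonds wait at the transition state, C2-N1 and C4-C9. For the bonds and atoms from here on, by bond order is meant the Wiberg bond order in the IAO basis, by charge the IAO charge, at B3LYP-D3(BJ)/def2-SVP. The transition state is early in all four members. How far has C2-N1 come in each member? In rising order of the share of its change in bond order that C2-N1 has made at the transition state: the trifluoromethyl member, 14%; the oxazol-2-yl member, 21%, and the 3,5-difluorophenyl member, 22%, and the propyl member, 23%, about the same. And the partner bond, C4-C9? C4-C9 stands at 26% of its change in bond order at the transition state of the propyl member; C4-C9 stands at 26% of its change in bond order at the transition state of the 3,5-difluorophenyl member; C4-C9 stands at 26% of its change in bond order at the transition state of the oxazol-2-yl member. C4-C9 stands at 22% of its change in bond order at the transition state of the trifluoromethyl member. Setting the two bonds side by side, at the transition state of the propyl member, C4-C9 and C2-N1 are about equally far along, and C4-C9 and C2-N1 are about equally far along at the transition state of the 3,5-difluorophenyl member.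

What about the distance between the two atoms of the new bond to nitrogen? In rising order of the length of C2-N1 at the transition state: the propyl member, 2.32 Å; the 3,5-difluorophenyl member, 2.36 Å; the oxazol-2-yl member, 2.40 Å; the trifluoromethyl member, 2.54 Å. Does the C2-N1 distance go along with the barrier here?

Among the four members, the C2-N1 distance at the transition state shrinks as the barrier in electronic energy above the separated molecules at ωB97M-V/def2-TZVP//B3LYP-D3(BJ)/def2-SVP in the gas phase rises.

The charges remain. C9 holds the varied group, and the question for a chemist is what charge it carries. In rising order of the charge on C9 at the transition state: the trifluoromethyl member, 0.03 e; the oxazol-2-yl member, 0.08 e, and the 3,5-difluorophenyl member, 0.09 e, and the propyl member, 0.10 e, about the same. N1 is the atom that takes the new bond to C2. The transition states have N1 with a charge of -0.31 e at the transition state of the propyl member, N1 with a charge of -0.29 e at the transition state of the 3,5-difluorophenyl member and N1 with a charge of -0.27 e at the transition state of the oxazol-2-yl member. Next to these stands N1 with a charge of -0.26 e at the transition state of the trifluoromethyl member. Does the charge on N1 go along with the barrier here?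

Among the four members, in every pair that differs in both, the lower barrier in electronic energy above the separated molecules at ωB97M-V/def2-TZVP//B3LYP-D3(BJ)/def2-SVP in the gas phase goes with the less negative charge on N1 at the transition state; in three further pairs the barrier differs though that charge does not.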